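Two molecules stand on the left of `C/[N+:7]([O-:5])=[CH:1]/C1CC1.FC(F)C[C:4]#[CH:9]>>C[N:7]1[O:5][C:4](CC(F)F)=[CH:9][C@@H:1]1C1CC1`. In one, C1 carries a hydrogen and a cyclopropyl group and is double-bonded to N7. N7 carries a methyl group and O5, with a formal positive charge on N7 and a formal negative charge on O5. In the other, C4 and C9 are joined by a triple bond: C9 is a terminal carbon with its hydrogen, and C4 carries a methylene group with a difluoromethyl group on it. On the right, C1 is bonded to C9 and O5 to C4, so a five-membered ring closes through N7, C1, C9, C4 and O5. Two new bonds appear: C1-C9 forms and O5-C4 forms. C1-N7 drops to a single bond, C9-C4 is drawn double, and the formal charges are gone. The step drawn here, read from left to right, is a 1,3-dipolar cycloaddition of a nitrone to an alkyne.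

At the saddle point of this step, the reacting atoms form a ring of five atoms. That saddle point and the minima on both sides were optimised at B3LYP-D3(BJ)/def2-SVP, and M06-2X/def2-TZVP and ωB97X-D/def2-TZVP are single points on those geometries. How high is the saddle point at the level of the geometry? What do the two single-point levels give for the same structures, and how far do their numbers lie from the first one?

For what follows, read every energy as electronic energy at B3LYP-D3(BJ)/def2-SVP in the gas phase unless the sentence names something else, and every barrier as measured from the separated molecules. The optimised structures carry a barrier of 4.8 kcal/mol above the separated molecules, in electronic energy at B3LYP-D3(BJ)/def2-SVP in the gas phase. One single point on them yields a barrier of 12.1 kcal/mol above the separated molecules, in electronic energy at M06-2X/def2-TZVP//B3LYP-D3(BJ)/def2-SVP in the gas phase. The other single point yields a barrier of 13.2 kcal/mol above the separated molecules, in electronic energy at ωB97X-D/def2-TZVP//B3LYP-D3(BJ)/def2-SVP in the gas phase.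

Now the two ends of the step. The optimised minima have a reaction energy between the separate, relaxed molecules of the two sides, in electronic energy at B3LYP-D3(BJ)/def2-SVP in the gas phase that comes to -51.3 kcal/mol. The first single point on these minima yields a reaction energy between the separate, relaxed molecules of the two sides, in electronic energy at M06-2X/def2-TZVP//B3LYP-D3(BJ)/def2-SVP in the gas phase that comes to -48.2 kcal/mol. The remaining one yields a reaction energy between the separate, relaxed molecules of the two sides, in electronic energy at ωB97X-D/def2-TZVP//B3LYP-D3(BJ)/def2-SVP in the gas phase that comes to -48.7 kcal/mol.

How far do the barriers lie from the number at the level of the geometry? With B3LYP-D3(BJ)/def2-SVP as the reference, M06-2X/def2-TZVP//B3LYP-D3(BJ)/def2-SVP gives a barrier, counted from the separated molecules, that is 7.3 kcal/mol higher, in electronic energy in the gas phase. For the remaining single point, with B3LYP-D3(BJ)/def2-SVP as the reference, ωB97X-D/def2-TZVP//B3LYP-D3(BJ)/def2-SVP gives a barrier, counted from the separated molecules, that is 8.4 kcal/mol higher, in electronic energy in the gas phase.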